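Exam question: what happens in the step `C[C@@:9]1(c2cccc(F)c2)[CH2:4][CH:8]=[N:1]1>>C/[C:9](c1cccc(F)c1)=[N:1]/[CH:8]=[CH2:4]`, and how high is its barrier?

C4-C9 has to break, and it is the one bond that the drawing shows breaking; no new bond appears between atoms that were unconnected. In the same step C4-C8 rises to a double bond, N1-C9 rises to a double bond, and C8-N1 drops to a single bond. As drawn, from left to right, this step is a four-electron ring opening of a 1-azetine.

Now the substituents. C9 is a quaternary ring carbon: it carries a methyl group and a fluorinated phenyl ring, and it is bonded to N1 and C4. C4 is a methylene carbon, and C8 bears one hydrogen. In the product, the chain is open: N1 links C9 to C8, and C4 is a terminal methylene end. Both groups stay on C9 throughout.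

Three questions are open. How long is the breaking bond at the transition state? How far have the four ring bonds moved there? Does charge shift between the two carbons that separate?

For the length, the calculation has C4-C9 measuring 1.57 Å at the reactant end of the path and C4-C9 measuring 2.17 Å at the transition state. For the remaining questions, by bond order is meant the Wiberg bond order in the IAO basis, by charge the IAO charge, at B3LYP-D3(BJ)/def2-SVP. The saddle point has C4-C9 with a bond order of 0.51 at the transition state. Measured along that bond's own course, C4-C9 has covered 49% of the way to its product bond order. The other three ring bonds show C4-C8 with a bond order of 1.32, N1-C9 with a bond order of 1.27 and C8-N1 with a bond order of 1.62.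

Turning to the charges, the methylene carbon has C4 with a charge of -0.29 e at the reactant end of the path and C4 with a charge of -0.36 e at the transition state. Its former partner has C9 with a charge of 0.15 e at the reactant end of the path and C9 with a charge of 0.20 e at the transition state.

Where does the saddle point lie between reactant and product? The transition state is central, and the path has a single stage.

That leaves the energies. For these, here the level is ωB97M-V/def2-TZVP//B3LYP-D3(BJ)/def2-SVP in the gas phase, energies are told in electronic energy and a barrier is measured from the minimum at the reactant end of the path, save where something else is named. The step has to pass a 37.5 kcal/mol barrier at ωB97M-V/def2-TZVP//B3LYP-D3(BJ)/def2-SVP in the gas phase, in electronic energy, above the minimum at the reactant end of the path. Where does it end? The open chain stands at a reaction energy of -2.6 kcal/mol at ωB97M-V/def2-TZVP//B3LYP-D3(BJ)/def2-SVP in the gas phase, in electronic energy, between the minima at the two ends of the path.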